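How high is the barrier for this step, and what does its transition state look like: `C/[N:4]=[CH:3]/[CH:2]=[C:7](/c1ccc([N+](=O)[O-])cc1)[O:8][C:5](C)=O>>C[N:4](/[CH:3]=[CH:2]\[C:7](c1ccc([N+](=O)[O-])cc1)=[O:8])[C:5](C)=O`?

The forecaster thought of one single motion: the lone pair of the imine nitrogen N4 would attack the carbonyl carbon C5 of the ester while O8-C5 would break. The forecaster argued that the imine would become an enamine nitrogen bearing the acetyl group and that the enol oxygen would become a ketone. It reasoned that turning an ester and an imine into an amide and a ketone should release a good deal of energy. It expected full conjugation through the chain to the nitro group to add to that release. The forecaster concluded from this release and from the preorganized loop of atoms that the transition state should be early. It pictured N4 closing in on C5 with the carbon-oxygen bond only partly stretched.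

For the height of the barrier there were two sides to weigh. The forecaster expected the nitrophenyl ring to stabilize the negative charge developing on O8 as that bond lengthens, and that help should lower the barrier. The forecaster judged the imine nitrogen a modest nucleophile and the ester carbonyl a modest electrophile. It weighed these points against each other to reach its figure. The forecaster assumed a distance of approach for N4-C5 and expected O8-C5 to be the shorter of the two and stretched short of breaking.

Now let us read the drawing slowly, atom by atom. On the left, N4 carries a methyl group and is double-bonded to C3. C3 is joined to C2, C2 is double-bonded to C7, and C7 bears the nitrophenyl ring and O8. O8 is bonded to the acetyl carbon C5. On the right, C5 is bonded to N4, and O8 is a ketone oxygen on C7. The methyl group stays on N4 and the nitrophenyl ring stays on C7.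

The step drawn here, read from left to right, is a 1,5-shift of an acyl group from oxygen to nitrogen.

So N4-C5 forms and O8-C5 breaks in the same step. Along the chain, C3-C2 rises to a double bond and C7-O8 rises to a double bond. N4-C3 drops to a single bond, and C2-C7 drops to a single bond.

With the drawing clear, we can turn to the calculation. Energies are given in electronic energy at ωB97M-V/def2-TZVP//B3LYP-D3(BJ)/def2-SVP in the gas phase, unless something else is named, and a barrier is counted from the reactant at its lowest located minimum. The two ends of the step are separated by a reaction energy in electronic energy between the separate, relaxed molecules of the two sides at ωB97M-V/def2-TZVP//B3LYP-D3(BJ)/def2-SVP in the gas phase that comes to -9.5 kcal/mol. Between them the calculation locates a saddle point with a single imaginary frequency of 318i cm-1. The height of that pass is the first thing you asked about. The step has a 10.6 kcal/mol barrier in electronic energy above the reactant at its lowest located minimum at ωB97M-V/def2-TZVP//B3LYP-D3(BJ)/def2-SVP in the gas phase. The blind forecast of 27.0 kcal/mol for the barrier in electronic energy above the reactant at its lowest located minimum at ωB97M-V/def2-TZVP//B3LYP-D3(BJ)/def2-SVP in the gas phase lies 16.4 kcal/mol over the calculated value.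

Next, the distances, starting with the new bond. The optimised structure has N4-C5 measuring 1.85 Å at the transition state. The forecast of 1.98 Å for N4-C5 is 0.13 Å longer than the calculated value and counts as a hit. For comparison, the path ends with N4-C5 measuring 1.41 Å at the product end of the path.

Now the bond that breaks. The path starts with O8-C5 measuring 1.39 Å at the reactant end of the path and then reaches O8-C5 measuring 1.55 Å at the transition state. The forecast of 1.80 Å for O8-C5 is 0.25 Å longer than the calculated value.

That leaves the second part of your question, the look of the saddle point. Lengths are one measure; for the other, by bond order is meant the Wiberg bond order in the IAO basis, by charge the IAO charge, at B3LYP-D3(BJ)/def2-SVP. The two bonds in question stand at N4-C5 with a bond order of 0.45 at the transition state and O8-C5 with a bond order of 0.67. The carbon chain is in motion as well, and at one end it carries N4-C3 with a bond order of 1.65 and C3-C2 with a bond order of 1.23. Toward the oxygen it carries C2-C7 with a bond order of 1.49 and C7-O8 with a bond order of 1.21.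

Let us put those orders on a scale from reactant to product. N4-C5 has covered 41% of the way to its product bond order, and O8-C5 has covered 30% of the way to its product bond order. On average the two forming and breaking bonds stand at 36% of their change in bond order. The calculation also assigns the step a synchronicity of 0.85 at the transition state.

Now the motion across the pass itself. N4-C5 makes up 81% of the stretching of the two forming and breaking bonds in the imaginary mode, and O8-C5 makes up 19% of the stretching of the two forming and breaking bonds in the imaginary mode.

The blind forecast that the transition state would be early holds: the saddle point is early.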